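Let us start with what the board shows. The fluoro member is `C[C:6](=[CH2:7])[C:4](F)=[CH2:2].c1coc([CH:9]=[O:5])n1>>C[C:6]1=[C:4](F)[CH2:2][C@H:9](c2ncco2)[O:5][CH2:7]1`, and the methoxycarbonyl member is `COC(=O)[C:4]([C:6](C)=[CH2:7])=[CH2:2].c1coc([CH:9]=[O:5])n1>>COC(=O)[C:4]1=[C:6](C)[CH2:7][O:5][C@H:9](c2ncco2)[CH2:2]1`. In both, the aldehyde `[O:5]=[CH:9]c1ncco1` brings C9 and O5 to a diene whose methylene ends are C2 and C7. We draw the arrows: C2-C9 forms, C7-O5 forms, and we count six atoms in the ring of the product. C4-C6 gains double-bond character. C2-C4 drops to a single bond, C6-C7 drops to a single bond, and C9-O5 drops to a single bond. C6 carries a methyl group in both members.

The one change sits on C4: a fluorine in one member, a methoxycarbonyl group in the other. C4 forms no new bond to the aldehyde, yet it stands directly beside C2, which does.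

What should we make of that change from the structures alone? The forecaster reasoned that the reaction would depend on how much electron density the diene could push toward C2. Fluorine lone pairs should donate into the diene, with that donation landing on C2. The ester on C4 should drain density from the diene and especially from C2. The forecaster also expected the ester to twist partly out of conjugation at some cost. The forecaster concluded that the fluoro member would have the lower barrier, and it guessed how wide the gap would be.

What follows is electronic energy at ωB97M-V/def2-TZVP on geometries from B3LYP-D3(BJ)/def2-SVP in the gas phase, with each barrier counted from the separated molecules, wherever nothing else is named. The blind forecast that the fluoro member would have the lower barrier does not hold: the barrier in electronic energy above the separated molecules at ωB97M-V/def2-TZVP//B3LYP-D3(BJ)/def2-SVP in the gas phase for the methoxycarbonyl member, 19.9 kcal/mol, is lower than that for the fluoro member, 21.6 kcal/mol. On the gap, the blind forecast of 3.0 kcal/mol for the gap by which the fluoro member would lie below the other, both barriers taken in electronic energy above the separated molecules at ωB97M-V/def2-TZVP//B3LYP-D3(BJ)/def2-SVP in the gas phase, came out 4.7 kcal/mol too large. In the calculation, the barrier in electronic energy above the separated molecules at ωB97M-V/def2-TZVP//B3LYP-D3(BJ)/def2-SVP in the gas phase of the methoxycarbonyl member lies 1.7 kcal/mol below that of the fluoro member.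

Now we turn to the transition state of each member. The change stands on C4, and the bond to ask about is C2-C9, at the neighbouring carbon. Then comes C7-O5, at the other methylene end. The bond orders are of Wiberg's kind, in the IAO basis, at B3LYP-D3(BJ)/def2-SVP. Bond by bond, the two members are about the same in the mean share of their change in bond order that the two forming bonds have made, the share of its change in bond order that C2-C9 has made, the share of its change in bond order that C7-O5 has made and the synchronicity, all at the transition state. As for the place of the saddle point on the path, the transition state is central in both members.

We follow each member on to its product. With the ring closed, the reaction energy in electronic energy between the separate, relaxed molecules of the two sides at ωB97M-V/def2-TZVP//B3LYP-D3(BJ)/def2-SVP in the gas phase for the methoxycarbonyl member, -33.5 kcal/mol, is lower than that for the fluoro member, -28.5 kcal/mol.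

We finish by going back to the barriers once more. The barrier in electronic energy above the separated molecules at B3LYP-D3(BJ)/def2-SVP in the gas phase for the fluoro member, 16.4 kcal/mol, is higher than that for the methoxycarbonyl member, 13.6 kcal/mol.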